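`COCC[S:3]C.CO[CH2:2][Br:6]`

Let us start with what is drawn. S3 is a sulfide sulfur with two carbon neighbours: a methyl group and a methoxyethyl chain, whose oxygen stands two carbons away from S3. C2 is a methylene carbon that carries a methoxy oxygen and Br6. We write the reaction as `COCC[S:3]C.CO[CH2:2][Br:6]>>COCC[S@+:3](C)[CH2:2]OC.[Br-:6]`. The step drawn here, read from left to right, is a bimolecular alkylation of a sulfide by an alkyl halide to a sulfonium salt.

Going from left to right, S3-C2 forms and C2-Br6 breaks. We begin with two neutral molecules and end with a cation, positive at S3, and a bromide anion. S3 then has three carbon neighbours, and C2 keeps its oxygen. How high is the climb, and where does the step land? Let us follow a forecaster who had these structures and no numbers.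

The forecaster reasoned that a lone pair on S3 would attack C2 while the bromine departed. It argued that the medium should stabilise the charges as they separated. The forecaster reasoned that the oxygen on C2 would donate a lone pair into that carbon. It expected that donation to make C2 far more reactive than the carbon of a simple primary bromide. It thought the methoxyethyl chain would mostly be a spectator. Bromide was expected to be an excellent leaving group. The forecaster concluded that the barrier should lie beneath that of an ordinary methyl or ethyl bromide reacting with a sulfide. For the end of the step, the forecaster expected a downhill reaction. It reasoned that the new sulfur-carbon bond would be weaker than the bonds formed in more favourable analogues. It thought the separation of charge would cost energy that the medium repaid only in part.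

We want numbers now. What follows is electronic energy at ωB97M-V/def2-TZVP on geometries from B3LYP-D3(BJ)/ma-def2-SVP (with p functions on hydrogen) in a conductor-like polarizable continuum model of acetonitrile wherever nothing else is named, with each barrier counted from the separated molecules; the geometries were optimised in that medium too. For the step as drawn, the calculation has a 5.5 kcal/mol barrier in electronic energy above the separated molecules at ωB97M-V/def2-TZVP//B3LYP-D3(BJ)/ma-def2-SVP (with p functions on hydrogen) in a conductor-like polarizable continuum model of acetonitrile. On the height of the saddle point, the blind forecast of 11.0 kcal/mol for the barrier in electronic energy above the separated molecules at ωB97M-V/def2-TZVP//B3LYP-D3(BJ)/ma-def2-SVP (with p functions on hydrogen) in a conductor-like polarizable continuum model of acetonitrile was 5.5 kcal/mol too high.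

Now we walk through the kinds of energy. Next in line is zero-point energy, where the calculation has a 5.9 kcal/mol barrier in electronic energy with zero-point energy above the separated molecules at ωB97M-V/def2-TZVP//B3LYP-D3(BJ)/ma-def2-SVP (with p functions on hydrogen) in a conductor-like polarizable continuum model of acetonitrile. For enthalpy we write down a 6.3 kcal/mol barrier in enthalpy above the separated molecules at ωB97M-V/def2-TZVP//B3LYP-D3(BJ)/ma-def2-SVP (with p functions on hydrogen) in a conductor-like polarizable continuum model of acetonitrile. Free energy is the next kind, and the computed saddle point stands at a 16.8 kcal/mol barrier in free energy (harmonic, 1 atm) above the separated molecules at ωB97M-V/def2-TZVP//B3LYP-D3(BJ)/ma-def2-SVP (with p functions on hydrogen) in a conductor-like polarizable continuum model of acetonitrile. Going from electronic energy to free energy (harmonic, 1 atm) at B3LYP-D3(BJ)/ma-def2-SVP (with p functions on hydrogen) in a conductor-like polarizable continuum model of acetonitrile raises the barrier, counted from the separated molecules, by 11.3 kcal/mol.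

The treatment of low modes after Grimme gives each vibration an entropy between that of a harmonic oscillator and that of a free rotor, the softer the vibration the closer to the rotor, and it leaves zero-point energy and enthalpy harmonic. With that treatment the calculation has an 18.3 kcal/mol barrier in free energy (low modes after Grimme, 1 atm) above the separated molecules at ωB97M-V/def2-TZVP//B3LYP-D3(BJ)/ma-def2-SVP (with p functions on hydrogen) in a conductor-like polarizable continuum model of acetonitrile.

The standard state comes at the end of our walk. In the harmonic treatment we arrive at a 14.9 kcal/mol barrier in free energy (harmonic, 1 M) above the separated molecules at ωB97M-V/def2-TZVP//B3LYP-D3(BJ)/ma-def2-SVP (with p functions on hydrogen) in a conductor-like polarizable continuum model of acetonitrile. With the low modes after Grimme we arrive at a 16.4 kcal/mol barrier in free energy (low modes after Grimme, 1 M) above the separated molecules at ωB97M-V/def2-TZVP//B3LYP-D3(BJ)/ma-def2-SVP (with p functions on hydrogen) in a conductor-like polarizable continuum model of acetonitrile.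

Where does the step lead? The step ends with a reaction energy in electronic energy between the minima at the two ends of the path at ωB97M-V/def2-TZVP//B3LYP-D3(BJ)/ma-def2-SVP (with p functions on hydrogen) in a conductor-like polarizable continuum model of acetonitrile that comes to -5.5 kcal/mol. The path also carries a reaction energy in electronic energy between the minima at the two ends of the path at B3LYP-D3(BJ)/ma-def2-SVP (with p functions on hydrogen) in a conductor-like polarizable continuum model of acetonitrile that comes to -5.5 kcal/mol. The calculation also reports a reaction energy in electronic energy between the separate, relaxed molecules of the two sides at ωB97M-V/def2-TZVP//B3LYP-D3(BJ)/ma-def2-SVP (with p functions on hydrogen) in a conductor-like polarizable continuum model of acetonitrile that comes to -4.0 kcal/mol. The blind forecast of -7.0 kcal/mol for the reaction energy in electronic energy between the separate, relaxed molecules of the two sides at ωB97M-V/def2-TZVP//B3LYP-D3(BJ)/ma-def2-SVP (with p functions on hydrogen) in a conductor-like polarizable continuum model of acetonitrile was 3.0 kcal/mol too low.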